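Question: in `C=[C:6]([O:8][NH:4]C)[C:9](N)=O>>C=[C-:6]/[O+:8]=[N:4]/C.N[CH:9]=O`, on the way to the transition state, is it the hydrogen on the amine nitrogen whose charge turns more negative than that of any other reacting atom?

Answer. The reactant `C=[C:6]([O:8][NH:4]C)[C:9](N)=O` is an alkene whose inner carbon bears a primary amide group and an oxygen that is bonded to a methylamino nitrogen. The products are `C=[C-:6]/[O+:8]=[N:4]/C` and formamide, `N[CH:9]=O`. C9-H4 forms, while C9-C6 and N4-H4 break. In the calculation, the product end of the path is one complex in which the product molecules lie side by side.

Atom by atom, the IAO charge, at B3LYP-D3(BJ)/def2-SVP, in e at the reactant end of the path, then at the transition state, then at the product end: C6 0.13, 0.18, 0.33; C9 0.41, 0.30, 0.31; H4 0.26, 0.13, 0.09; N4 -0.22, -0.22, -0.34; O8 -0.29, -0.10, -0.07.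

H4 is the hydrogen on the methylamino nitrogen and C9 is the carbonyl carbon of the amide group, and on the way to the transition state H4 and C9 have become more negative by 0.13 e and 0.11 e: the two largest such shifts among the named atoms. O8 is the oxygen between the alkene carbon C6 and the nitrogen N4; for this atom the calculation shows that the largest shift toward positive charge among the named atoms on the way to the transition state is O8's: 0.19 e. O8 is bonded to N4 and sits next to the N4-H4 bond. Signs left aside, there is less charge on the named atoms at the transition state than at the reactant end of the path or at the product end.

The Wiberg bond orders (IAO basis, at B3LYP-D3(BJ)/def2-SVP) of the bonds that change, again at the reactant end of the path, the transition state and the product end: C9-H4 0.00, 0.67, 0.89; C9-C6 0.95, 0.21, 0.00; N4-H4 0.91, 0.21, 0.00; C6-O8 1.01, 1.30, 1.63. In the drawing, N4-O8 goes from a single to a double bond, while C6-O8 is drawn single on both sides and changes only in its computed order.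

Over the bonds that form or break (C9-H4, C9-C6 and N4-H4), and not over those that only change their order, the synchronicity at the transition state comes to 0.99; at 1 all of them would have gone through the same share of their change in bond order. In the mode that belongs to the single imaginary frequency of 374i cm-1 at the transition state, N4-H4 has the largest share of the stretching of the three forming and breaking bonds: 52%. For the passage of H4 from the nitrogen to the amide carbon, with the amide group leaving the alkene carbon in the same step, the computed result is a barrier in electronic energy above the minimum at the reactant end of the path at ωB97M-V/def2-TZVP//B3LYP-D3(BJ)/def2-SVP in the gas phase that comes to 94.8 kcal/mol.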